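`C[C@@H:9]1[CH:1]=[C:3](C(=O)C(F)(F)F)[CH2:7][N:5]=[N:2]1>>C/[CH:9]=[CH:1]\[C:3](C(=O)C(F)(F)F)=[CH2:7].[N:5]#[N:2]`

`COC(OC)[C:3]1=[CH:1][C@@H:9](C)[N:2]=[N:5][CH2:7]1>>COC(OC)[C:3](/[CH:1]=[CH:9]\C)=[CH2:7].[N:2]#[N:5]`

The two reactions drawn here belong to one class: read from left to right, each is a retro-Diels-Alder loss of dinitrogen from a 3,6-dihydropyridazine to a diene.

The trifluoroacetyl member and the dimethoxymethyl member share one six-membered ring of four carbon atoms and two nitrogen atoms, read around in the order C9, C1, C3, C7, N5, N2. N5 and N2 are joined by a double bond, and so are C1 and C3. C9 bears a methyl group and one hydrogen, and C7 is a methylene carbon. In both members, C9-N2 and C7-N5 break. The ring opens at these two places, and the two nitrogen atoms leave as one molecule. N5-N2 rises to a triple bond. C9-C1 rises to a double bond, C3-C7 rises to a double bond, and C1-C3 drops to a single bond. The one group that differs stands on C3: a trifluoroacetyl group in the trifluoroacetyl member, a dimethoxymethyl group in the dimethoxymethyl member. C3 belongs to neither breaking bond; it is the direct neighbour of C7, the carbon end of C7-N5. The products are dinitrogen and an open-chain diene, which carries the methyl group on C9, a terminal methylene at C7, and the varied group on C3.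

A gap is called only where it is larger than 1.0 kcal/mol; either member's barrier starts from the reactant at its lowest located minimum; both kinds of energy rest on the geometries computed at B3LYP-D3(BJ)/def2-SVP, and the harmonic frequencies are computed there too; the numbers compared are barriers at B3LYP-D3(BJ)/def2-SVP in the gas phase; 298.15 K and 1 atm, ideal gas, are the conditions of the free energies.

In electronic energy, the trifluoroacetyl member has a barrier of 12.0 kcal/mol and the dimethoxymethyl member one of 13.7 kcal/mol, a gap of 1.7 kcal/mol with the trifluoroacetyl member as the lower.

In free energy the barrier is 10.3 kcal/mol for the trifluoroacetyl member and 12.0 kcal/mol for the dimethoxymethyl member; the trifluoroacetyl member's is the lower by 1.7 kcal/mol.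

Between electronic energy and free energy the two barriers move by -1.7 kcal/mol (the trifluoroacetyl member) and -1.7 kcal/mol (the dimethoxymethyl member); the gap, the dimethoxymethyl member's barrier less the trifluoroacetyl member's, stays at +1.7 kcal/mol: unchanged to the tenth.

Among 315 counted pairs that 253 reactions of the class form, a barrier's move has a median size of 1.8 kcal/mol, a gap's move one of 0.4 kcal/mol, and eight of ten gaps move by no more than 0.7 kcal/mol; the order that is called in electronic energy, in 144 pairs, stands in free energy in 120, is turned round in none and is too close to call in 24; this pair is among those counted.

With a further pair of the class in view, the gap in electronic energy carries over to free energy as it is, within 0.7 kcal/mol in eight cases of ten; a barrier by itself moves by 1.8 kcal/mol in the median, at least twice as far as a gap (0.4 kcal/mol); how true the harmonic treatment is lies outside these numbers.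

For this pair the gap's move is 0.0 kcal/mol: within the 0.7 kcal/mol that covers eight cases of ten; the trifluoroacetyl member has the lower barrier in electronic energy and in free energy alike: the order holds.

How often such an estimate holds was counted on some computed cases of the class; for further cases it may hold less often.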